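Every group at the reacting atoms can be read off the drawing of the step: `C[S@:1](=[O:2])[C:9](C)(CC1OCCO1)[CH3:7]>>C[S:1][OH:2].C[C:9](CC1OCCO1)=[CH2:7]`. As drawn, from left to right, this step is a sulfoxide syn elimination. The left side holds one molecule, `C[S@:1](=[O:2])[C:9](C)([CH3:7])CC1OCCO1`. Its sulfur, S1, carries a methyl group, the doubly bonded oxygen O2 and the carbon C9, and the drawing gives S1 a defined configuration. C9 bears three carbon groups: the methyl carbon C7, a second methyl group and a methylene group. That methylene group links C9 to a dioxolane ring. The ring has five atoms, two of them oxygen, and the link is attached at the ring carbon between those oxygens. H7 is one of the three hydrogens on C7. The right side holds two molecules. In `C[S:1][OH:2]`, sulfur carries the methyl group and is joined by a single bond to an oxygen that bears a hydrogen, H7. In the alkene `[CH2:7]=[C:9](C)CC1OCCO1`, C7 is the terminal methylene carbon, and C9 bears the second methyl group and the methylene link to the ring. H7 passes from C7 to O2: H7-O2 forms and H7-C7 breaks. C9-S1 breaks as well, parting sulfur from the carbon skeleton. C7-C9 rises to a double bond. Both levels are run on one set of geometries, from B3LYP-D3(BJ)/def2-SVP; reaction energies are differences between the separate, relaxed molecules of the two sides; electronic energies in the gas phase are used throughout. The reaction energy of this step is 14.4 kcal/mol at B3LYP-D3(BJ)/def2-SVP, 18.5 kcal/mol at ωB97M-V/def2-TZVP: the reaction energy shifts by +4.1 kcal/mol. For this class (121 counted steps), shifts run from +4.6 kcal/mol to +7.3 kcal/mol in eight cases of ten, with a median of +6.0 kcal/mol; this step, not one of those counted, lies under that span. For a further step of this class, add 6.0 kcal/mol to its reaction energy at B3LYP-D3(BJ)/def2-SVP to estimate the one at ωB97M-V/def2-TZVP, with a margin of 1.4 kcal/mol, that span's farthest reach from its median; the margin tells how well the one level can stand in for the other in this class, not how accurate either is. This step by the rule: 14.4 kcal/mol plus 6.0 kcal/mol comes to 20.4 kcal/mol, where ωB97M-V/def2-TZVP gives 18.5 kcal/mol; the difference, 1.9 kcal/mol, is outside the margin; the rule aside, 4.1 kcal/mol separates the value at B3LYP-D3(BJ)/def2-SVP from the value at ωB97M-V/def2-TZVP.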